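The ester `C[CH2:7][C@H:1](C(F)(F)F)[O:3][C:4](C)=[O:5]` carries a trifluoromethyl group on C1, the carbon that also bears O3, and a methyl group on C7, the neighbouring carbon. The acyl part ends in the carbonyl oxygen O5 on C4. The step as drawn is `C[CH2:7][C@H:1](C(F)(F)F)[O:3][C:4](C)=[O:5]>>C/[CH:7]=[CH:1]/C(F)(F)F.C[C:4](=[O:3])[OH:5]`. The step drawn here, read from left to right, is an ester pyrolysis (syn elimination of an acid from a carboxylic or carbonic ester). H7-C7 breaks, H7-O5 forms and C1-O3 breaks; C7-C1 rises to a double bond, O3-C4 rises to a double bond and C4-O5 drops to a single bond. At the transition state the atoms C7, H7, O5, C4, O3 and C1 form a ring of six atoms.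

From these structures one would expect a cyclic, largely synchronous flow of electrons with no charged intermediate. The forecaster reasoned that C1 would acquire some positive character during the loss of O3. The trifluoromethyl group on C1 should destabilise that charge and should raise the barrier. The forecaster expected an uphill reaction in electronic energy, since a carbon-oxygen single bond and a carbon-hydrogen bond would be traded for a carbon-carbon pi bond and an oxygen-hydrogen bond.

What follows is electronic energy at ωB97M-V/def2-TZVP on geometries from B3LYP-D3(BJ)/def2-SVP in the gas phase wherever nothing else is named, with each barrier counted from the reactant at its lowest located minimum. The calculation assigns the step a 55.8 kcal/mol barrier in electronic energy above the reactant at its lowest located minimum at ωB97M-V/def2-TZVP//B3LYP-D3(BJ)/def2-SVP in the gas phase. The blind forecast of 48.0 kcal/mol for the barrier in electronic energy above the reactant at its lowest located minimum at ωB97M-V/def2-TZVP//B3LYP-D3(BJ)/def2-SVP in the gas phase lies 7.8 kcal/mol under the calculated value.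

Zero-point vibration enters next, giving a 51.1 kcal/mol barrier in electronic energy with zero-point energy above the reactant at its lowest located minimum at ωB97M-V/def2-TZVP//B3LYP-D3(BJ)/def2-SVP in the gas phase. The enthalpy of activation is the heat content of the saddle point minus that of the reactant, with vibrational and thermal energy included. For this quantity the step has a 51.1 kcal/mol barrier in enthalpy above the reactant at its lowest located minimum at ωB97M-V/def2-TZVP//B3LYP-D3(BJ)/def2-SVP in the gas phase. Free energy comes next, with a 51.1 kcal/mol barrier in free energy (harmonic, 1 atm) above the reactant at its lowest located minimum at ωB97M-V/def2-TZVP//B3LYP-D3(BJ)/def2-SVP in the gas phase. A different treatment of the low modes yields a 51.1 kcal/mol barrier in free energy (low modes after Grimme, 1 atm) above the reactant at its lowest located minimum at ωB97M-V/def2-TZVP//B3LYP-D3(BJ)/def2-SVP in the gas phase. The standard state is the next setting, and the step shows a 51.1 kcal/mol barrier in free energy (harmonic, 1 M) above the reactant at its lowest located minimum at ωB97M-V/def2-TZVP//B3LYP-D3(BJ)/def2-SVP in the gas phase. The last variant has a 51.1 kcal/mol barrier in free energy (low modes after Grimme, 1 M) above the reactant at its lowest located minimum at ωB97M-V/def2-TZVP//B3LYP-D3(BJ)/def2-SVP in the gas phase. Seen from the level of the geometries, going from electronic energy to free energy (harmonic, 1 atm) at B3LYP-D3(BJ)/def2-SVP in the gas phase lowers the barrier, counted from the reactant at its lowest located minimum, by 4.7 kcal/mol.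

Turning to the level of theory, keeping the structures of the saddle point and of the minima on both sides as B3LYP-D3(BJ)/def2-SVP gave them, the barrier in electronic energy above the reactant at its lowest located minimum in the gas phase is 51.4 kcal/mol at B3LYP-D3(BJ)/def2-SVP, 50.6 kcal/mol at B3LYP-D3(BJ)/def2-TZVP, 55.7 kcal/mol at ωB97X-D/def2-TZVP and 55.8 kcal/mol at ωB97M-V/def2-TZVP. Going from B3LYP-D3(BJ)/def2-SVP to B3LYP-D3(BJ)/def2-TZVP//B3LYP-D3(BJ)/def2-SVP, in electronic energy in the gas phase, moves the barrier, counted from the reactant at its lowest located minimum, by 0.8 kcal/mol, which counts as about the same. Against the same reference, going from B3LYP-D3(BJ)/def2-SVP to ωB97X-D/def2-TZVP//B3LYP-D3(BJ)/def2-SVP, in electronic energy in the gas phase, raises the barrier, counted from the reactant at its lowest located minimum, by 4.3 kcal/mol.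

Two solvents and two continuum models complete the survey. Going from the gas phase to a conductor-like polarizable continuum model of acetonitrile at B3LYP-D3(BJ)/def2-SVP, in electronic energy, moves the barrier, counted from the reactant at its lowest located minimum, by 0.2 kcal/mol, which counts as about the same, and going from the gas phase to the SMD (solvation model based on density) continuum model of acetonitrile at B3LYP-D3(BJ)/def2-SVP, in electronic energy, moves the barrier, counted from the reactant at its lowest located minimum, by 0.0 kcal/mol, which counts as about the same. Going from the gas phase to a conductor-like polarizable continuum model of toluene at B3LYP-D3(BJ)/def2-SVP, in electronic energy, moves the barrier, counted from the reactant at its lowest located minimum, by 0.1 kcal/mol, which counts as about the same, and going from the gas phase to the SMD (solvation model based on density) continuum model of toluene at B3LYP-D3(BJ)/def2-SVP, in electronic energy, moves the barrier, counted from the reactant at its lowest located minimum, by 0.2 kcal/mol, which counts as about the same.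

The step ends with a reaction energy in electronic energy between the minima at the two ends of the path at ωB97M-V/def2-TZVP//B3LYP-D3(BJ)/def2-SVP in the gas phase that comes to 8.8 kcal/mol. The calculation also has a reaction energy in electronic energy between the minima at the two ends of the path at B3LYP-D3(BJ)/def2-SVP in the gas phase that comes to 9.0 kcal/mol. The last figure is a reaction energy in electronic energy between the separate, relaxed molecules of the two sides at ωB97M-V/def2-TZVP//B3LYP-D3(BJ)/def2-SVP in the gas phase that comes to 16.4 kcal/mol. The blind forecast of 15.0 kcal/mol for the reaction energy in electronic energy between the separate, relaxed molecules of the two sides at ωB97M-V/def2-TZVP//B3LYP-D3(BJ)/def2-SVP in the gas phase lies 1.4 kcal/mol under the calculated value and counts as a hit.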